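A: Start with the drawing: `CC(=O)OC[c:7]1[n:6][n:1][n:8](C)[n:5]1>>CC(=O)OC[C:7]#[N+:5][N-:8]C.[N:6]#[N:1]`. The reactant `CC(=O)OC[c:7]1[n:6][n:1][n:8](C)[n:5]1` is a five-membered ring of one carbon and four nitrogens. Its ring carbon, C7, carries the acetoxymethyl group, and N8 carries a methyl group. C7 sits between N5 and N6, and N8 sits between N1 and N5.

B: And what breaks?

A: Two bonds break, C7-N6 and N8-N1. N1 and N6 leave as `N#N`. C7, N5 and N8 remain in `C[N-:8][N+:5]#[C:7]COC(C)=O`, where C7-N5 is drawn as a triple bond and N8 bears the negative charge.

B: What is the other member?

A: It is `C[n:8]1[n:1][n:6][c:7](-c2cccc(C#N)c2)[n:5]1`, the same ring with the same methyl group on N8. The acetoxymethyl group on C7 is replaced by 3-cyanophenyl.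

B: So the change sits directly on a reacting atom?

A: Yes, on C7, an atom that loses its bond to N6. In one member C7 is joined to a saturated methylene carbon bearing the ester oxygen. In the other it is joined to a carbon of the benzene ring.

B: What would one expect from the structures alone?

A: The forecaster pictured a transition state that would already carry much of the product's dipole character around C7. It reasoned that an aryl ring on C7 would share the developing charge by conjugation. It argued that the acetoxymethyl group would offer no pi system next to C7, and that its oxygen would pull density away inductively. The forecaster expected the 3-cyanophenyl member to have the lower barrier, and it guessed a size for the gap. Unless something else is named, an energy here is an electronic energy at ωB97M-V/def2-TZVP on geometries from B3LYP-D3(BJ)/def2-SVP in the gas phase, and a barrier is counted from the minimum at the reactant end of the path. The blind forecast that the 3-cyanophenyl member would have the lower barrier does not hold: the barrier in electronic energy above the minimum at the reactant end of the path at ωB97M-V/def2-TZVP//B3LYP-D3(BJ)/def2-SVP in the gas phase for the 3-cyanophenyl member, 52.9 kcal/mol, is higher than that for the acetoxymethyl member, 51.3 kcal/mol. As to the size of the gap, the blind forecast of 3.0 kcal/mol for the gap by which the 3-cyanophenyl member would lie below the other, both barriers taken in electronic energy above the minimum at the reactant end of the path at ωB97M-V/def2-TZVP//B3LYP-D3(BJ)/def2-SVP in the gas phase, came out 4.6 kcal/mol too large.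

B: Stated from one member to the other?

A: The barrier in electronic energy above the minimum at the reactant end of the path at ωB97M-V/def2-TZVP//B3LYP-D3(BJ)/def2-SVP in the gas phase of the acetoxymethyl member lies 1.6 kcal/mol below that of the 3-cyanophenyl member.

B: Now the transition states. The bond to ask about is C7-N6, at the carbon that carries the group. The next one is N8-N1, at the nitrogen that carries the methyl group.

A: By bond order is meant the Wiberg bond order in the IAO basis, at B3LYP-D3(BJ)/def2-SVP. The two members are about the same in the mean share of their change in bond order that the two breaking bonds have made, the share of its change in bond order that C7-N6 has made, the share of its change in bond order that N8-N1 has made and the synchronicity, all at the transition state.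

B: Where on the path does each stand?

A: The transition state is late in both members.

B: And where does the step end, with dinitrogen gone?

A: The reaction energy in electronic energy between the minima at the two ends of the path at ωB97M-V/def2-TZVP//B3LYP-D3(BJ)/def2-SVP in the gas phase for the 3-cyanophenyl member, 28.7 kcal/mol, is higher than that for the acetoxymethyl member, 25.2 kcal/mol.

B: How do the two barriers look with the method that supplied the geometries?

A: That method shows a 44.4 kcal/mol barrier in electronic energy above the minimum at the reactant end of the path at B3LYP-D3(BJ)/def2-SVP in the gas phase for the acetoxymethyl member. Next to it stands a 44.8 kcal/mol barrier in electronic energy above the minimum at the reactant end of the path at B3LYP-D3(BJ)/def2-SVP in the gas phase for the 3-cyanophenyl member.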